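`O=[C:1]=[CH:5]F.C1COC([CH:3]=[O:4])O1>>O=[C:1]1[C@@H:5](F)[C@H:3](C2OCCO2)[O:4]1`

`C[CH:5]=[C:1]=O.C1COC([CH:3]=[O:4])O1>>C[C@H:5]1[C:1](=O)[O:4][C@@H:3]1C1OCCO1`

The pair shown is made of two reactions of a single class: each time, from left to right as drawn, a [2+2] cycloaddition of a ketene with a carbonyl compound to a beta-lactone.

One group separates the two structures: the fluoro member has a fluorine atom on C5, and the methyl member has a methyl group there. The left-hand side of each reaction holds two separate molecules, a ketene and a carbonyl compound. In the ketene, C1 bears a terminal oxygen and is doubly bonded to C5, and C5 bears one hydrogen and the changed group. The carbonyl compound is the same in both members: C3 is doubly bonded to O4 and bears one hydrogen and a five-membered ring containing two oxygen atoms. The right-hand side of each reaction holds one molecule, built around a four-membered ring of C1, C5, C3 and O4. Two new bonds close that ring, C5-C3 and C1-O4. C5-C1 drops to a single bond, and C3-O4 drops to a single bond. The fluorine atom or methyl group stands directly on C5 on both sides, and C5 is an atom whose bonds change. On the left-hand side, C5 is the ketene's end carbon; on the right-hand side, it is a ring atom bonded to both C1 and C3.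

Gas phase and electronic energy are common to the four reaction energies; one definition serves both members: right-hand side less left-hand side, taken between the separate, relaxed molecules of the two sides; reaction energies are ranked with their signs, the more negative being the lower, and not ranked at 1.0 kcal/mol or less apart; the structures of reactants and products were optimised once, at B3LYP-D3(BJ)/def2-SVP, and both levels use them.

At B3LYP-D3(BJ)/def2-SVP, -50.1 kcal/mol is computed as the reaction energy of the fluoro member, -40.3 kcal/mol as that of the methyl member; the two differ by 9.8 kcal/mol, with the fluoro member the lower.

The fluoro member has a reaction energy of -43.4 kcal/mol at B3LYP-D3(BJ)/def2-TZVP, the methyl member one of -33.2 kcal/mol; the difference comes to 10.2 kcal/mol, and the lower value belongs to the fluoro member.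

Subtracting the fluoro member's reaction energy from the methyl member's gives the energy of a formal exchange: the methyl member's reaction forwards, the fluoro member's backwards.

Putting B3LYP-D3(BJ)/def2-TZVP in place of B3LYP-D3(BJ)/def2-SVP shifts the fluoro member's reaction energy by +6.7 kcal/mol and the methyl member's by +7.1 kcal/mol; the difference was +9.8 kcal/mol and becomes +10.2 kcal/mol: a change of 0.4 kcal/mol.

For 461 counted pairs from 357 reactions of the class, 0.4 kcal/mol is the median size of a difference's change, 6.2 kcal/mol that of a reaction energy's shift; in eight pairs out of ten the change is 1.1 kcal/mol or less; of 393 pairs with a lower member at B3LYP-D3(BJ)/def2-SVP, that member is still the lower at B3LYP-D3(BJ)/def2-TZVP in 382, the other one in none, and the call is too close in 11; the pairs counted for the class include this pair.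

Given a further pair from this class, the difference at B3LYP-D3(BJ)/def2-SVP is kept as the estimate at B3LYP-D3(BJ)/def2-TZVP, with 1.1 kcal/mol either way covering eight cases out of ten; the ranking is kept in 382 of 393 ranked pairs; single reaction energies are shifted at least twice as much, 6.2 kcal/mol against 0.4 kcal/mol in the median; the 1.1 kcal/mol reflects how the differences scatter, not how accurate either level is.

Carried over unchanged, this pair's difference would be off by 0.4 kcal/mol, within the 1.1 kcal/mol allowed; at B3LYP-D3(BJ)/def2-SVP as at B3LYP-D3(BJ)/def2-TZVP, the lower reaction energy belongs to the fluoro member.

How often such an estimate holds was counted on some computed cases of the class; for further cases it may hold less often.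

The reaction energies are better taken from ωB97M-V/def2-TZVP, which on the same geometries gives -50.4 kcal/mol for the fluoro member and -40.3 kcal/mol for the methyl member.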